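Let us start with what is on the board. The reactant is `C=C/C=C\C(=C)c1ccc(O)cc1`, and with the labels on the reacting atoms it is `Oc1ccc([C:4](/[CH:1]=[CH:9]\[CH:8]=[CH2:6])=[CH2:7])cc1`. We have a chain of six carbons, running C7, C4, C1, C9, C8, C6. Both ends, C7 and C6, are plain methylene groups. C4 carries the para-hydroxyphenyl ring. C1, C9 and C8 each carry one hydrogen, and the middle double bond, C9-C1, is drawn cis. The product is `Oc1ccc([C:4]2=[CH:1][CH:9]=[CH:8][CH2:6][CH2:7]2)cc1`, a six-membered ring that still bears the aryl group on C4.

Which bonds have to change? C6-C7 forms, and that is the only new bond. C4-C7 drops to a single bond, C6-C8 drops to a single bond, and so does C9-C1. C1-C4 rises to a double bond, and C8-C9 rises to a double bond.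

Now, what would one say from the drawings alone? A forecaster who saw only the structures reasoned that this is a thermal ring closure of a triene through a single transition state. It expected the new bond between the two methylene ends to form in one smooth motion, with no intermediate on the way. For the height, the forecaster reasoned from what parent trienes of this kind should cost. It thought that the aryl group on C4 would push the value slightly above that. The forecaster judged the reaction to be moderately exothermic, and it concluded that the transition state should be central.

Let us walk the path. Two conventions come in here: energies are given in electronic energy at B3LYP-D3(BJ)/def2-SVP in the gas phase, unless something else is named, and a barrier is counted from the minimum at the reactant end of the path, and by bond order is meant the Wiberg bond order in the IAO basis, by charge the IAO charge.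

We look at the gap between the two methylene carbons near the start of the stretch: at 3% of the stretch of the path in which the bonds change the electronic energy at B3LYP-D3(BJ)/def2-SVP in the gas phase is 7.2 kcal/mol above the minimum at the reactant end of the path, with C6-C7 at 2.78 Å (bond order 0.07).

Where is the top? In the calculation, the transition state comes at 47% of the stretch of the path in which the bonds change. The climb to it comes out as a barrier in electronic energy above the minimum at the reactant end of the path at B3LYP-D3(BJ)/def2-SVP in the gas phase that comes to 17.9 kcal/mol. On the same geometries, the second level finds a barrier in electronic energy above the minimum at the reactant end of the path at ωB97M-V/def2-TZVP//B3LYP-D3(BJ)/def2-SVP in the gas phase that comes to 21.8 kcal/mol. On the height, then: the blind forecast of 31.0 kcal/mol for the barrier in electronic energy above the minimum at the reactant end of the path at B3LYP-D3(BJ)/def2-SVP in the gas phase lies 13.1 kcal/mol over the calculated value.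

As for the place of the saddle point, the blind forecast that the transition state would be central holds: judged by how far the bond changes have come, the transition state is central.

Next we go over to the product side and look at the same two carbons again, now close to the end of the stretch: at 95% of the stretch of the path in which the bonds change the electronic energy at B3LYP-D3(BJ)/def2-SVP in the gas phase is 7.6 kcal/mol below the minimum at the reactant end of the path, with C6-C7 at 1.70 Å (bond order 0.95).

That leaves the question of how the six bonds share the way between these points. The blind forecast that the path would run in one stage holds: along the path the bonds change in one stage.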